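Two bonds are at stake in `FC(F)(F)[C:6]([O:5][CH2:7][C:8]#[CH:2])=[CH2:4]>>FC(F)(F)[C:6](=[O:5])[CH2:4][CH:2]=[C:8]=[CH2:7]`: C4-C2 has to be made and O5-C7 has to be broken. The step drawn here, read from left to right, is a propargyl Claisen-type [3,3]-sigmatropic rearrangement to an allene. The reactant `[CH:2]#[C:8][CH2:7][O:5][C:6](=[CH2:4])C(F)(F)F` is an ether whose oxygen, O5, links two carbon chains. On one side, O5 is bonded to C6, a carbon that carries the trifluoromethyl group and is doubly bonded to C4, a terminal methylene carbon with two hydrogens. On the other side, O5 is bonded to C7, a methylene carbon attached to C8 of a terminal alkyne; C8 is triply bonded to C2, which bears the one alkyne hydrogen. Read along the chain C4, C6, O5, C7, C8, C2, the bond to be broken is the middle one, and the bond to be made joins the two ends. At the saddle point these reacting atoms form a ring of six atoms. Four further bonds change in the same step. C6-O5 rises to a double bond, and C4-C6 drops to a single bond. C7-C8 rises to a double bond, and C8-C2, triple in the reactant, becomes a double bond. The product `[CH2:7]=[C:8]=[CH:2][CH2:4][C:6](=[O:5])C(F)(F)F` has two new units: a ketone carbonyl at C6 and O5, and an allene running from C2 through C8 to the methylene end at C7. C4 is now a methylene carbon joining C6 to C2, and O5 is bonded to C6 alone. The trifluoromethyl group stays on C6, and no hydrogen changes its carbon. On geometries from B3LYP-D3(BJ)/def2-SVP throughout: electronic energies in the gas phase, with barriers from the reactant at its lowest located minimum. Between B3LYP-D3(BJ)/def2-SVP and B3LYP-D3(BJ)/def2-TZVP this step's barrier moves by -0.7 kcal/mol: from 24.5 kcal/mol to 23.8 kcal/mol. For that change the class's median is -1.1 kcal/mol over 112 steps computed alike; eight of ten lie between -1.8 kcal/mol and +0.3 kcal/mol; this step lies inside that span. Add the class's median to a barrier at B3LYP-D3(BJ)/def2-SVP: in eight of ten or more of these steps the sum lay within 1.4 kcal/mol of the barrier at B3LYP-D3(BJ)/def2-TZVP; on a next step of the class allow for as much. Tried on this step: 23.4 kcal/mol expected, 23.8 kcal/mol found at B3LYP-D3(BJ)/def2-TZVP: off by 0.4 kcal/mol, inside the allowance.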